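`[CH:3]#[N+:9][O-:2].CC(C)(C)/[CH:6]=[CH:4]/[N+](=O)[O-]`

Five atoms make the ring in which the bonds change: C3, N9 and O2 from one molecule, C6 and C4 from the other. Whole reaction, for my notes: `[CH:3]#[N+:9][O-:2].CC(C)(C)/[CH:6]=[CH:4]/[N+](=O)[O-]>>CC(C)(C)[C@@H:6]1[CH:3]=[N:9][O:2][C@H:4]1[N+](=O)[O-]`.

The three-atom piece is fulminic acid, `[CH:3]#[N+:9][O-:2]`. C3 carries one hydrogen and a triple bond to N9; N9 carries the formal plus charge and O2 the formal minus charge. C3 has no group on it apart from that hydrogen.

The other molecule is `CC(C)(C)/[CH:6]=[CH:4]/[N+](=O)[O-]`, an alkene with C6 and C4 as its doubly bonded carbons. Each of them carries one hydrogen and one group. On C6 stands a tert-butyl group, whose central carbon holds three methyl groups. On C4 stands a nitro group, attached through its nitrogen. The two groups are drawn trans across the double bond.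

Now the bonds, in one step. C3-C6 forms and O2-C4 forms, so the two ends of the three-atom piece are tied to the two alkene carbons and the ring closes. C6-C4 drops to a single bond, and C3-N9 goes from triple to double. N9-O2 is drawn single on both sides, and no bond is drawn as breaking. The formal charges on N9 and O2 are gone in the product.

The product is `CC(C)(C)[C@@H:6]1[CH:3]=[N:9][O:2][C@H:4]1[N+](=O)[O-]`, an isoxazoline with a five-membered ring; going round it, the atoms are O2, N9, C3, C6, C4. The tert-butyl group stays on C6, next to C3 in the ring. The nitro group stays on C4, next to the ring oxygen O2. C3 keeps its hydrogen and is double-bonded to N9. C6 and C4 each keep their hydrogen and are drawn as stereocentres.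

This reaction's class has a card, which rests on 40 reactions of our own computing; each is, as drawn, a 1,3-dipolar cycloaddition of a nitrile oxide to an alkene, and has a path that joins its two ends; all of them pair a nitrile oxide with an (E)-1,2-disubstituted alkene, and have 10 to 12 non-hydrogen atoms in all. The level is ωB97M-V/def2-TZVP//B3LYP-D3(BJ)/def2-SVP in the gas phase, the energies are electronic, and a barrier counts from the separated molecules. The card's median barrier is 12.3 kcal/mol, and eight of ten of its barriers lie between 8.7 kcal/mol and 15.9 kcal/mol. The card's test on itself: each member is left out in turn and given the median of the others; the mean absolute error is 3.2 kcal/mol, and 22% of the estimates lie within two kcal/mol. This reaction's own estimate, made without it, is 11.7 kcal/mol. Computed for this reaction itself, the barrier is 15.0 kcal/mol. This barrier lies inside the span in which eight of ten of the card's barriers lie. At 3.3 kcal/mol too low, the estimate's miss is about as large as the card's mean error of 3.2 kcal/mol. At the saddle point, C3-C6: between 2.09 Å and 2.25 Å in eight of ten of the card's reactions, 2.19 Å by the card's estimate, 2.13 Å in the calculation; O2-C4: between 2.24 Å and 2.38 Å in eight of ten of the card's reactions, 2.31 Å by the card's estimate, 2.35 Å in the calculation. By how far its bonds have changed, this is an early transition state.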